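Look at the groups on the reacting atoms, class, and keep this drawing in front of you: `FC(F)(F)[C:1]1=[C:8](Oc2ccccc2)[C@@H:7]2CC[C@H:9]1[C:3]2=[O:4]>>[O+:4]#[C-:3].FC(F)(F)[C:1]1=[CH:9]CC[CH:7]=[C:8]1Oc1ccccc1`. What sits where? The reactant `[O:4]=[C:3]1[C@H:7]2CC[C@@H:9]1[C:1](C(F)(F)F)=[C:8]2Oc1ccccc1` is a bicyclic ketone. Its carbonyl carbon C3 bears the oxygen O4, is bonded to C7 and C9, and carries nothing else. C7 and C9 are the two bridgehead carbons. Each of them bears one hydrogen and is joined to one methylene group of a two-carbon bridge. Next to these bridgeheads stands the drawn double bond C1-C8. C1 carries the trifluoromethyl group and is bonded to C9. C8 carries the phenoxy group, attached through its oxygen, and is bonded to C7. So the two ends of the ketone bridge differ as drawn: C9 has the trifluoromethyl-bearing carbon beside it, and C7 has the phenoxy-bearing carbon beside it.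

As drawn, from left to right, this step is a cheletropic loss of carbon monoxide from a cyclic ketone to a diene.

What has to change? Two bonds break, C7-C3 and C9-C3, and C3 leaves with O4 as carbon monoxide, `[C-:3]#[O+:4]`. That molecule is drawn with a triple bond, a formal negative charge on C3 and a formal positive charge on O4, where the ketone has a double bond and no charges. What stays behind is the diene `FC(F)(F)[C:1]1=[CH:9]CC[CH:7]=[C:8]1Oc1ccccc1`. Read its atoms off one by one. C7-C8 rises to a double bond. C1-C9 rises to a double bond. C8-C1 drops to a single bond. The six-membered ring of C1, C8, C7, C9 and the two methylene carbons stands on both sides of the arrow. Which groups move? None of them: the trifluoromethyl group stays on C1, the phenoxy group stays on C8, and C7 and C9 each keep their hydrogen. In the diene, C1 and C8 are the inner carbons and C7 and C9 the outer ones, so both substituents end up on the inner pair. How far have the two breaking bonds come at the saddle point, and where does this step stand among its like?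

Energies are electronic, at B3LYP-D3(BJ)/def2-SVP in the gas phase, counted from the minimum at the reactant end of the path; how far a bond has come means the share made of its change in Wiberg bond order between the path's two ends. 33.7 kcal/mol is the barrier, +5.6 kcal/mol the reaction energy. The saddle point has C7-C3 at 2.15 Å (bond order 0.37) and C9-C3 at 2.07 Å (bond order 0.42). On the mean the two breaking bonds have come 57% of their way at the saddle point; the 333 steps of its class computed alike show a median of 58%, eight of ten between 56% and 60%: this step lies at the lower edge of that span, within a point of its end. Cut in two at their median reaction energy, +28.4 kcal/mol, these steps stand so: the less uphill half has its saddle points at a median of 57%, the other half at 58%: within a point of each other: in this class the two halves do not part; this step is of the less uphill half. Its class beside two others computed alike, in the order of their median reaction energies; each gives that median and the median of how far the bonds have come at the saddle points: an allylboration of an aldehyde, 67 steps: -36.4 kcal/mol, 38%; a propargyl Claisen-type [3,3]-sigmatropic rearrangement to an allene, 120 steps: -24.9 kcal/mol, 38%; this step's class, 333 steps: +28.4 kcal/mol, 58%. Within 2 points of the median of this step's class: there lie eight of ten or more of its steps, and so much a next step of the class has to allow for.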